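At the reactant end of the path every bond is still as drawn on the left of this reaction: `COC[S:6]C.N#Cc1ccc([C:1](=[O:7])[O:3][OH:8])cc1>>COC[S@:6](C)=[O:8].N#Cc1ccc([C:1]([OH:7])=[O:3])cc1`. As drawn, from left to right, this step is an oxidation of a sulfide or thiophene at sulfur by a peracid.

What are the two molecules at that end? The sulfide is `COC[S:6]C`. Its sulfur, S6, carries two single bonds to carbon and has no oxygen on it. One of these carbons belongs to a methyl group. The other is a methylene carbon that bears a methoxy group, and this places an ether oxygen one carbon away from S6. The peracid is `N#Cc1ccc([C:1](=[O:7])[O:3][OH:8])cc1`: a benzene ring with a cyano group on one carbon and the peroxy acid group on the carbon para to it.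

How are the reacting atoms of the peracid joined? C1 is the carbonyl carbon, bonded to the benzene ring. It holds O7 by a double bond and O3 by a single bond. O3 is bonded to O8, and O8 carries H8. Both O3 and O8 are peroxide oxygens, and O7 is the carbonyl oxygen on the same carbon as O3.

Which bonds form and which break? Reading from left to right, S6-O8 forms, and O8 ends on sulfur. O8-O3 breaks, and the peroxide link is lost. O8-H8 breaks and H8-O7 forms, and the hydrogen ends on the carbonyl oxygen of the left side. Two bonds form and two break in the same step.

What happens at C1? This carbon keeps both of its oxygens. O3-C1 rises to a double bond, and C1-O7 drops to a single bond. The two oxygens exchange their roles: O3, a peroxide oxygen on the left, is the carbonyl oxygen on the right, and O7, the carbonyl oxygen on the left, is the hydroxyl oxygen on the right.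

What stands at the product end? One product is the sulfoxide `COC[S@:6](C)=[O:8]`, in which S6 bears the methyl group, the methoxymethyl group and O8, and is drawn with a defined configuration. The other is the carboxylic acid `N#Cc1ccc([C:1]([OH:7])=[O:3])cc1`. The methyl group, the methoxymethyl group, the benzene ring and the cyano group keep their bonds as drawn on the left.

Counted from the complex of the two partners, the energies are electronic, at B3LYP-D3(BJ)/def2-SVP in the gas phase; how far a bond has come is measured by the share made of its change in Wiberg bond order from end to end of the path. This step's barrier is 13.6 kcal/mol and its reaction energy -40.2 kcal/mol. The saddle point in numbers: S6-O8 2.20 Å (bond order 0.42), H8-O7 1.72 Å (bond order 0.12), O8-H8 1.00 Å (bond order 0.74) and O8-O3 1.80 Å (bond order 0.53).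

On the mean the four forming and breaking bonds have come 24% of their way at the saddle point; the 74 steps of its class computed alike show a median of 26%, eight of ten between 22% and 32%: this step lies inside that span. These steps split at their median reaction energy, -41.7 kcal/mol: the more downhill half has its saddle points at a median of 24%, the other half at 28%: in this class the bonds have come less far at the saddle points of the more downhill steps; this step is of the less downhill half. Three classes, computed alike and ordered by their median reaction energies, each with that median and, behind it, the median of how far the bonds have come at its saddle points: this step's own class, 74 steps: -41.7 kcal/mol, 26%; 111 steps of the kind a Chapman rearrangement: -18.7 kcal/mol, 46%; 528 steps of the kind a [1,5]-sigmatropic hydrogen shift: -3.2 kcal/mol, 49%. Eight of ten or more of the steps of this step's class keep within 6 points of its median; allow for as much on a next step of the class; less far the more downhill that next step is. The def2-SVP basis is too small for the bonds of oxidised sulfur. B3LYP-D3(BJ)/def2-SVP puts this step's reaction energy too high: on the same geometries ωB97M-V/def2-TZVP gives -51.4 kcal/mol. At ωB97M-V/def2-TZVP the median reaction energy for this step's class would be about -52 kcal/mol in place of -41.7 kcal/mol.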